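Question: for the rearrangement of `C=CCSC(=C)CC` to `C=CCCC(=S)CC`, how high is the barrier, how long are the two reacting bonds at the saddle point, and where along the change does the transition state stand?

The forecaster could see the two drawn structures, the list of bonds that change, and the chair arrangement of the six reacting atoms; no energy, no length and no bond order of the calculation was available to it. The labelled reaction is `CC[C:3]([S:6][CH2:8][CH:4]=[CH2:2])=[CH2:9]>>CC[C:3](=[S:6])[CH2:9][CH2:2][CH:4]=[CH2:8]`. Read off the drawing, C9-C2 forms and S6-C8 breaks. C3-S6 rises to a double bond, and so does C8-C4. C9-C3 drops to a single bond, and so does C4-C2. The six atoms S6, C3, C9, C2, C4 and C8 make up the ring in which all of this happens, and an ethyl group stands on C3.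

The forecaster reasoned that a bond from sulfur to carbon should be long and weak, so that it would be easy to stretch. It thought that the ethyl group on C3 should steady the developing thioketone end, and that this would take something off the barrier. The forecaster pictured the chair as the arrangement that should keep eclipsing small. From these points it guessed its value for the barrier. The forecaster judged that the thioketone should not be much more stable than the vinyl sulfide, so that the two sides would be roughly level in energy. The forecaster concluded that the transition state should therefore be balanced between the two sides. For the lengths, it expected the breaking bond to be clearly stretched from its starting value, and it expected the forming bond to be still long.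

Now the calculated structure, beginning with the geometry. The breaking bond starts as S6-C8 measuring 1.84 Å at the reactant end of the path, and the saddle point has S6-C8 measuring 2.35 Å at the transition state. On this length, the forecast of 2.40 Å for S6-C8 was 0.05 Å too long, which counts as a hit. The forming bond appears there as C9-C2 measuring 2.14 Å, on its way to C9-C2 measuring 1.55 Å at the product end of the path. The blind forecast of 2.35 Å for C9-C2 at the transition state was 0.21 Å too long.

The next question is how far the bonds have changed at that point. A word on the quantities used: the bond orders are of Wiberg's kind, in the IAO basis and the charges are IAO charges, at B3LYP-D3(BJ)/def2-SVP. In the calculation, C9-C2 has covered 43% of the way to its product bond order at the transition state, and S6-C8 has covered 53% of the way to its product bond order. The four bonds of the ring that only change their order come next. The optimised saddle point has C3-S6 with a bond order of 1.37 and C9-C3 with a bond order of 1.47 on the side that carries the ethyl group. On the allyl side it has C8-C4 with a bond order of 1.45 and C4-C2 with a bond order of 1.45. For the two bonds that form and break, on average the two forming and breaking bonds stand at 48% of their change in bond order. The same structure shows a synchronicity of 0.90 at the transition state, and along the path the bonds change in one stage. Concerning the place of the transition state, the blind forecast that the transition state would be central holds: the transition state is central.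

The energies remain. By way of convention, energies are given in electronic energy at ωB97M-V/def2-TZVP//B3LYP-D3(BJ)/def2-SVP in the gas phase, unless something else is named, and a barrier is counted from the reactant at its lowest located minimum. The balance between the two sides is a reaction energy in electronic energy between the separate, relaxed molecules of the two sides at ωB97M-V/def2-TZVP//B3LYP-D3(BJ)/def2-SVP in the gas phase that comes to -4.1 kcal/mol. At this level of theory the reaction is more downhill than the forecaster's guess of two roughly level sides. For the height of the saddle point the calculation yields a barrier in electronic energy above the reactant at its lowest located minimum at ωB97M-V/def2-TZVP//B3LYP-D3(BJ)/def2-SVP in the gas phase that comes to 26.0 kcal/mol. Against that number, the blind forecast of 26.0 kcal/mol for the barrier in electronic energy above the reactant at its lowest located minimum at ωB97M-V/def2-TZVP//B3LYP-D3(BJ)/def2-SVP in the gas phase was exactly right, which counts as a hit.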